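`C[C:8](=O)[O:3]/[CH:7]=[CH:2]\[CH:1]=[N:6]\Cc1ccccc1`

Reading the drawing, groups first: O3 carries an acetyl group through C8, N6 carries a benzyl group, and C1, C2 and C7 carry one hydrogen each. The reaction as drawn is `C[C:8](=O)[O:3]/[CH:7]=[CH:2]\[CH:1]=[N:6]\Cc1ccccc1>>C[C:8](=O)[N:6](Cc1ccccc1)/[CH:1]=[CH:2]\[CH:7]=[O:3]`. As drawn, from left to right, this step is a 1,5-shift of an acyl group from oxygen to nitrogen.

Notes on the left-hand molecule: it is an enol acetate and an imine in one open chain. Walking the chain, O3 is singly bonded to C7, C7 doubly to C2, C2 singly to C1, and C1 doubly to N6. That makes five atoms from O3 to N6, with single and double bonds alternating from C7 onward. C8 is the carbonyl carbon of the acetyl group: it bears a methyl group and its own carbonyl oxygen, and its third neighbour is O3. N6 has two neighbours, C1 and the benzylic methylene carbon. No formal charges are drawn on either side, and both sides are the same set of atoms: one molecule in, one molecule out. The methyl group, the carbonyl oxygen on C8 and the phenyl ring have no bond on the list of changes.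

Now the changes, all in the same step. Two of them sit at C8: N6-C8 forms and O3-C8 breaks, and the acetyl group ends up on nitrogen. The other four lie along the chain. C1-C2 rises to a double bond, C7-O3 rises to a double bond, N6-C1 drops to a single bond, and C2-C7 drops to a single bond.

In `C[C:8](=O)[N:6](/[CH:1]=[CH:2]\[CH:7]=[O:3])Cc1ccccc1`, N6 is a tertiary amide nitrogen: it bears the acetyl group, the benzyl group and C1. The carbon-carbon double bond of the chain now stands between C1 and C2, and C7 is an aldehyde carbon with O3 as its carbonyl oxygen.

In this class one molecule passes through the saddle point; level, geometries and harmonic frequencies: B3LYP-D3(BJ)/def2-SVP; an ideal gas, 298.15 K, 1 atm; barriers count from the reactant at its lowest located minimum. A Gibbs free energy of activation adds to the electronic barrier the changes in zero-point energy, thermal enthalpy and, times minus the temperature, entropy. The barrier goes from 11.0 kcal/mol in electronic energy to 14.3 kcal/mol in free energy: by +3.3 kcal/mol. The entropy term alone comes to +4.2 kcal/mol: a single molecule keeps its translation and nearly all its rotation on the way to the saddle point. 96 reactions counted for the class: a median correction of +2.0 kcal/mol, four in five between +1.2 kcal/mol and +2.5 kcal/mol; here it lies over that range. What to try on a further reaction of the class: add 2.0 kcal/mol, allow a margin of 0.8 kcal/mol; at least four cases in five stayed inside that. Here: 11.0 kcal/mol plus 2.0 kcal/mol makes 13.0 kcal/mol, against 14.3 kcal/mol computed: 1.3 kcal/mol apart, outside the margin.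

How often such an estimate holds was counted on some computed cases of the class; for further cases it may hold less often.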